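Around the reacting atoms of `C[C:5]([CH3:6])=[CH:7][C-:4](C)[N+:2]#[C:9]c1c(F)c(F)c(F)c(F)c1F>>C[C:5](=[CH2:6])/[CH:7]=[C:4](C)\[N:2]=[CH:9]\c1c(F)c(F)c(F)c(F)c1F` stand a pentafluorophenyl ring on C9, a methyl group on C4 and two methyl groups on C5, one of which has the carbon C6 that carries H6. The step drawn here, read from left to right, is a [1,6] shift of hydrogen from a methyl group, cis to the dipole on the far carbon of the vinyl group, to the nitrile carbon of a C-vinyl nitrile ylide, giving a 2-azatriene. The reactant is an open chain. C5 is joined by a double bond to C7, a carbon with one hydrogen, and C7 is joined by a single bond to C4. C4 carries the formal negative charge and is bonded to N2, which carries the formal positive charge. N2 is joined by a triple bond to C9, and C9 bears the ring and no hydrogen. H6 is the atom that moves: the H6-C6 bond breaks and the H6-C9 bond forms in the same step. Along the carbon chain, C6-C5 rises to a double bond, C5-C7 drops to a single bond and C7-C4 rises to a double bond. In the product, which carries no formal charges, C9 bears the former H6 beside the ring and is joined to N2 by a double bond, and C6 is a methylene end. Geometries from B3LYP-D3(BJ)/def2-SVP; on them electronic energies in the gas phase, barriers from the reactant at its lowest located minimum. This step's barrier is 11.9 kcal/mol at B3LYP/def2-SVP and 10.7 kcal/mol at B3LYP-D3(BJ)/def2-SVP: it moves by -1.2 kcal/mol. In its class the 166 steps computed alike have a median move of -1.9 kcal/mol; eight of ten are found in the span from -3.2 kcal/mol to -0.7 kcal/mol: this step lies inside that span. For a next step of this class computed alike, add the class's median to its barrier at B3LYP/def2-SVP and allow 1.3 kcal/mol either way for the barrier at B3LYP-D3(BJ)/def2-SVP: in the class itself that held for eight of ten or more of the steps. Left as they are, this step's two barriers are 1.2 kcal/mol apart; after the median is added the sum, 10.0 kcal/mol, stands 0.7 kcal/mol away, within the allowance. This step is itself among the 166 steps counted.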